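`C[N+:9]([B-:7](F)(F)[CH2:3][C:8](c1ccc(F)cc1)=[CH2:6])=[CH2:1]`

Six atoms make up the ring at the saddle point: C1, N9, B7, C3, C8 and C6, in a chair. The step as drawn is `C[N+:9]([B-:7](F)(F)[CH2:3][C:8](c1ccc(F)cc1)=[CH2:6])=[CH2:1]>>C[N:9]([B:7](F)F)[CH2:1][CH2:6][C:8](c1ccc(F)cc1)=[CH2:3]`.

On the left, boron B7 carries two fluorines, the methylene carbon C3 and N9, with a formal minus charge on boron and a formal plus charge on nitrogen. N9 also bears a methyl group and has a double bond to the methylene end C1. C3 is joined to C8, which holds the para-fluorophenyl group and has a double bond to the methylene end C6.

Now read the right side against the left. C6-C1 forms, and C3-B7 breaks. C8-C3 rises to a double bond, C6-C8 drops to a single bond, and N9-C1 drops to a single bond. The formal charges on boron and nitrogen are gone, and boron keeps its two fluorines and N9. The step drawn here, read from left to right, is a transfer of the allyl group from boron to the imine carbon within the adduct of an allylborane with an imine, over a ring of six, giving an aminoborane.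

Anyone planning to use this step has two open questions. How high is the pass between these two structures? And how far does that height differ from level to level? The saddle point and the minima on both sides were optimised at B3LYP-D3(BJ)/def2-SVP, and each other level named here is a single point on those structures. Here the level is B3LYP-D3(BJ)/def2-SVP in the gas phase, energies are told in electronic energy and a barrier is measured from the reactant at its lowest located minimum, save where something else is named.

Take the shifts one level at a time. To begin with, in electronic energy in the gas phase, the change from B3LYP-D3(BJ)/def2-SVP to B3LYP/6-31G(d)//B3LYP-D3(BJ)/def2-SVP moves the barrier, counted from the reactant at its lowest located minimum, by 0.7 kcal/mol: the two values count as about the same. Next, for a level that keeps the basis set of the geometry's own level, in electronic energy in the gas phase, the change from B3LYP-D3(BJ)/def2-SVP to ωB97X-D/def2-SVP//B3LYP-D3(BJ)/def2-SVP raises the barrier, counted from the reactant at its lowest located minimum, by 1.8 kcal/mol. Keeping that name and changing the basis set, in electronic energy in the gas phase, the change from B3LYP-D3(BJ)/def2-SVP to ωB97X-D/6-311+G(d,p)//B3LYP-D3(BJ)/def2-SVP raises the barrier, counted from the reactant at its lowest located minimum, by 3.0 kcal/mol. Holding on to that basis set under another name, in electronic energy in the gas phase, the change from B3LYP-D3(BJ)/def2-SVP to M06-2X/6-311+G(d,p)//B3LYP-D3(BJ)/def2-SVP raises the barrier, counted from the reactant at its lowest located minimum, by 2.6 kcal/mol.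

Now the barriers themselves, in the same order. The geometry's own level gives a 3.2 kcal/mol barrier at B3LYP-D3(BJ)/def2-SVP in the gas phase, in electronic energy, above the reactant at its lowest located minimum. Next stands a 3.9 kcal/mol barrier at B3LYP/6-31G(d)//B3LYP-D3(BJ)/def2-SVP in the gas phase, in electronic energy, above the reactant at its lowest located minimum. After that comes a 5.0 kcal/mol barrier at ωB97X-D/def2-SVP//B3LYP-D3(BJ)/def2-SVP in the gas phase, in electronic energy, above the reactant at its lowest located minimum. The same name on the other basis set gives a 6.2 kcal/mol barrier at ωB97X-D/6-311+G(d,p)//B3LYP-D3(BJ)/def2-SVP in the gas phase, in electronic energy, above the reactant at its lowest located minimum. The round ends with a 5.8 kcal/mol barrier at M06-2X/6-311+G(d,p)//B3LYP-D3(BJ)/def2-SVP in the gas phase, in electronic energy, above the reactant at its lowest located minimum.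

The other end of the path is the product, so the reaction energies come next, level by level in that order. The geometry's own level gives a reaction energy of -23.7 kcal/mol at B3LYP-D3(BJ)/def2-SVP in the gas phase, in electronic energy, between the reactant and the product, each at its lowest located minimum. Next stands a reaction energy of -22.8 kcal/mol at B3LYP/6-31G(d)//B3LYP-D3(BJ)/def2-SVP in the gas phase, in electronic energy, between the reactant and the product, each at its lowest located minimum. After that comes a reaction energy of -26.6 kcal/mol at ωB97X-D/def2-SVP//B3LYP-D3(BJ)/def2-SVP in the gas phase, in electronic energy, between the reactant and the product, each at its lowest located minimum. The same name on the other basis set gives a reaction energy of -25.2 kcal/mol at ωB97X-D/6-311+G(d,p)//B3LYP-D3(BJ)/def2-SVP in the gas phase, in electronic energy, between the reactant and the product, each at its lowest located minimum. The round ends with a reaction energy of -24.5 kcal/mol at M06-2X/6-311+G(d,p)//B3LYP-D3(BJ)/def2-SVP in the gas phase, in electronic energy, between the reactant and the product, each at its lowest located minimum.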